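Let us begin with what is drawn on the board: `c1c([N+]([O-])=O)ccc(c1)/C=C1\C(=O)N(C(S1)=O)CN1CCN(C[C:5]#[CH:1])CC1.[N:8](=[N+:3]=[N-:4])Cc1ccc(F)cc1>>c1c(ccc(C[n:8]2[n:3][n:4][c:5]([cH:1]2)CN2CCN(CN3C(=O)S/C(C3=O)=C/c3ccc([N+](=O)[O-])cc3)CC2)c1)F`. On the left, C5 and C1 are the two carbons of a triple bond. C1 carries the hydrogen, and C5 carries the methylene on the piperazine nitrogen. In the azide, N8 bears the fluorobenzyl methylene, N3 is the central nitrogen, and N4 is the terminal one. On the right we find a new five-membered ring. Two new bonds close it, C1-N8 and C5-N4.

In kind, the step is a cycloaddition of an azide to a terminal alkyne that gives the 1,4-triazole.

The forecaster had the drawings, the changing bonds, the method and what was asked, but no number. The forecaster judged the alkyne to be unactivated. It reasoned that the distant groups could not conjugate with the reacting centres. The forecaster thought the methylene would insulate the fluorobenzyl group from the azide. The barrier should then be close to that of a simple alkyl azide with a simple alkyne. It should be set mainly by the cost of bending the azide and the alkyne, and early bond formation should repay that cost only in part. Contact between the two partners should be partly lost when the azide sits over the alkyne, and that loss should add a little to the barrier.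

The forecaster expected both forming bonds to be long at the transition state. It reasoned, mistakenly, that N4 would carry more of the azide's nucleophilic density, when the nucleophilic end of an azide is in fact the substituted nitrogen, here N8. Bending the benzyl group away should make N8 less ready to bond. C5-N4 should then be the shorter of the two, and C1-N8 should be the longer.

Now we turn to the calculation. The energies and geometries were produced by the neural network potential OrbMol v2. The potential approximates ωB97M-V/def2-TZVPD. Geometries and energies both include a correction from a small network taught on like steps at the potential's target DFT level. One note on the board: the zero is the complex of both partners, with gas-phase electronic energy.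

How high is the step? We write down an activation barrier of 24.9 kcal/mol. The blind forecast of 22.0 kcal/mol for the barrier lies 2.9 kcal/mol under the calculated value. For the overall balance we note a reaction energy of -71.5 kcal/mol between the minima at either end. Just one starting arrangement and conformer of the partners was followed.

One more note for the board: the charges and the Wiberg bond orders were taken from GFN2-xTB. At the transition state the alkyne carbons show a bond order of 2.57 for C1-C5 at the saddle point. The azide shows a bond order of 1.46 for N8-N3 and a bond order of 2.08 for N3-N4. The forming bonds show a bond order of 0.25 for C1-N8 and a bond order of 0.27 for C5-N4.

In the product the new ring has a C1-N8 length of 1.35 Å at the product end and C5-N4 at 1.36 Å at the end of the path. Back at the transition state, the computed structure shows C1-N8 at 2.15 Å in the transition state. The forecast of 2.23 Å for C1-N8 is 0.08 Å longer than the calculated value. The other forming bond comes with a C5-N4 length of 2.13 Å in the transition state. The guess of 2.03 Å for C5-N4 is 0.10 Å shorter than the calculated value.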